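`Br[C:1](=[CH2:8])/[CH:5]=[CH:9]\[CH3:7]`

Bromine sits on C1, and C1 also holds the methylene end C8 through a double bond. Along the chain from C1 come C5 and C9, each bearing one hydrogen and joined by the other double bond. C9 carries the methyl group, whose carbon is C7, and one of its three hydrogens is named H7. As drawn, C1 and C7 stand on the same side of C5-C9, a cis double bond, so the two ends of the chain belong to one side of the molecule.

The step as drawn is `Br[C:1](=[CH2:8])/[CH:5]=[CH:9]\[CH3:7]>>Br/[C:1]([CH3:8])=[CH:5]/[CH:9]=[CH2:7]`.

Comparing the two sides, C8 has picked up a hydrogen and is now a methyl carbon on C1. C7 has given one up and is now a methylene end on C9. So H7 is the atom that travels, from one end of the five-carbon chain to the other: H7-C8 forms and H7-C7 breaks. The double bonds shift along the chain to make room. C1-C8 drops to a single bond and C5-C1 rises to a double bond, while C9-C5 drops to a single bond and C7-C9 rises to a double bond. No carbon-carbon bond forms or breaks, and bromine stays on C1. Both sides hold two double bonds separated by one single bond, and neither side has a formal charge. C1 is an inner carbon of the diene in the reactant and an end carbon of the diene in the product. In the product, bromine and C9 stand on opposite sides of C5-C1, which places the methyl carbon C8 on the side of C9. How high is the pass that H7 has to cross?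

Each number in a solvent rests on single points at the gas-phase geometries, in electronic energy at B3LYP-D3(BJ)/def2-SVP, and is set against the gas phase; the barrier is counted from the minimum at the reactant end of the path; up to 0.5 kcal/mol counts as about the same. For the transfer of H7 from C7 to C8 the calculation finds a barrier of 33.0 kcal/mol in the gas phase. The conductor-like model leaves the barrier unchanged to the tenth of a kcal/mol in acetonitrile and leaves it unchanged to the tenth of a kcal/mol in toluene: both count as about the same as in the gas phase. SMD lowers the barrier by 0.1 kcal/mol in acetonitrile and leaves it unchanged to the tenth of a kcal/mol in toluene: both count as about the same as in the gas phase. Which of the two continuum models is used, the conductor-like one or SMD, moves the barrier by no more than 0.5 kcal/mol for either solvent. By charge is meant the IAO charge. The named atoms are the chain carbons C1, C5, C9, C7 and C8 and the travelling hydrogen H7; at them H7-C8 forms, H7-C7 breaks, C7-C9 and C5-C1 rise to double bonds, and C9-C5 and C1-C8 drop to single bonds. The named atoms bear about as much charge, whatever its sign, at the transition state as at the reactant end of the path. In every 100 steps computed alike whose named atoms bear about as much charge, signs aside, at the transition state, acetonitrile in the conductor-like model lowers the barrier in 55, raises it in 12 and leaves it about the same in 33: this step belongs to the 33 with about the same barrier; in SMD acetonitrile leaves this step's barrier about the same.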